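Exam question: how does the step `[BH3-:3][NH3+:8].C[Si](C)(C)C[CH:1]=[O:7]>>[BH2:3][NH2:8].C[Si](C)(C)C[CH2:1][OH:7]` run from its reactant end to its product end, and how high is its barrier?

Answer. At the reactant end of the path the two partners are `[BH3-:3][NH3+:8]` and `C[Si](C)(C)C[CH:1]=[O:7]`. In the amine borane, boron B3 is bonded to nitrogen N8; B3 carries three hydrogens, among them H3, and N8 carries three hydrogens, among them H8. In the other partner, C1 and O7 make up the carbonyl group. C1 carries one hydrogen and is joined to a methylene group, and that methylene group is joined to a silicon atom bearing three methyl groups. The product side of the step holds `[BH2:3][NH2:8]` and `C[Si](C)(C)C[CH2:1][OH:7]`. Across the arrow, H3 has moved from B3 to C1, and H8 has moved from N8 to O7. The bonds H8-O7 and H3-C1 form, the bonds H8-N8 and B3-H3 break, and C1-O7 drops to a single bond. The silicon atom and its groups take no part in these changes as drawn.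

As drawn, from left to right, this step is a transfer of two hydrogens from an amine borane to a carbonyl group.

Three things are open from the structures alone. How high is the transition state? Where on the path does it lie? In how many stages do the four bonds to H3 and H8 change?

Unless something else is named, an energy here is an electronic energy at B3LYP-D3(BJ)/def2-SVP in the gas phase, and a barrier is counted from the complex of the two partners. Throughout, bond orders are Wiberg bond orders in the IAO basis.

The height comes at once: the calculation finds a 16.4 kcal/mol barrier in electronic energy above the complex of the two partners at B3LYP-D3(BJ)/def2-SVP in the gas phase. Beside it stands a 19.0 kcal/mol barrier in electronic energy above the complex of the two partners at ωB97M-V/def2-TZVP//B3LYP-D3(BJ)/def2-SVP in the gas phase.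

As for its place, the transition state lies at 39% of the stretch of the path in which the bonds change. Judged by how far the bond changes have come, the transition state is early.

How far has each hydrogen come at the transition state? For H8, H8-O7 and H8-N8 are about equally far along at the transition state. For H3, B3-H3 and H3-C1 are about equally far along at the transition state.

And where along the stretch does each bond reach the middle of its change? On the side of H8, H8-O7 reaches half of its change at 45% of the stretch of the path in which the bonds change, and H8-N8 reaches half of its change at 45% of that stretch. On the side of H3, H3-C1 reaches half of its change at 42% of that stretch, and B3-H3 reaches half of its change at 41% of that stretch. As for the number of stages, along the path the bonds change in one stage.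

The atoms to watch next are the two hydrogens, H8 passing from N8 to O7 and H3 passing from B3 to C1. With both of them in view, 49% into the stretch of the path in which the bonds change, the electronic energy at B3LYP-D3(BJ)/def2-SVP in the gas phase stands at 11.4 kcal/mol above the complex of the two partners; H8-O7 is 1.09 Å long (bond order 0.57), H3-C1 is 1.24 Å long (0.63), H8-N8 is 1.39 Å long (0.32), B3-H3 is 1.48 Å long (0.32).

The same four bonds deserve one more look, this time toward the close of the stretch, where the attention goes to the two new bonds at O7 and C1 and to the two old ones at N8 and B3. There, 97% into that stretch the energy stands at -4.0 kcal/mol; H8-O7 is 0.97 Å long (bond order 0.80), H3-C1 is 1.11 Å long (0.88), H8-N8 is 1.91 Å long (0.08), B3-H3 is 1.96 Å long (0.06).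

The point at 97% of that stretch is not the path's end: its energy stands 5.5 kcal/mol above the minimum at the product end of the path. The step has a reaction energy of -9.5 kcal/mol in electronic energy between the minima at the two ends of the path at B3LYP-D3(BJ)/def2-SVP in the gas phase.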